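Take `CO[C:1]1=[CH:10][C@@H:11]2[O:3][C:8](=O)[C@H:5]1[C:2](C)=[C:4]2C>>CO[c:1]1[cH:10][cH:11][c:4](C)[c:2](C)[cH:5]1.O=[C:8]=[O:3]` and ask yourself which bonds between the labelled atoms have to be made and which have to be broken. As drawn, from left to right, this step is a retro-Diels-Alder loss of carbon dioxide from the bicyclic adduct of a 2-pyrone and an alkyne. Two bonds break, C5-C8 and C11-O3. And what is new? No pair of atoms unbonded in the reactant is bonded in the products. What are you looking at on the reactant side? `CO[C:1]1=[CH:10][C@@H:11]2[O:3][C:8](=O)[C@H:5]1[C:2](C)=[C:4]2C` is a six-membered carbon ring spanned by a two-atom bridge. That bridge links C5 to C11 through C8 and O3, and C8 also carries a carbonyl oxygen. What sits at the ring atoms? C5, C10 and C11 each hold one hydrogen, C1 holds a methoxy group, and C2 and C4 each hold a methyl group. The ring's double bonds are C1-C10 and C2-C4. And on the product side? You get two molecules. `CO[c:1]1[cH:10][cH:11][c:4](C)[c:2](C)[cH:5]1` has the same six ring carbons, now drawn as a benzene ring. The ring bonds C5-C1, C5-C2, C10-C11 and C11-C4, single in the reactant, gain double-bond character. The second molecule, `O=[C:8]=[O:3]`, is carbon dioxide, built from C8, O3 and the carbonyl oxygen, and O3-C8 rises to a double bond. Electronic energies in the gas phase are used throughout; reaction energies are differences between the separate, relaxed molecules of the two sides; the geometries come from B3LYP-D3(BJ)/def2-SVP and stay the same at both levels. This step's reaction energy is -47.2 kcal/mol at B3LYP/def2-SVP and -41.9 kcal/mol at B3LYP-D3(BJ)/def2-SVP, a shift of +5.3 kcal/mol. Within the class, over 367 counted steps, the shift has its median at +5.7 kcal/mol; +5.4 kcal/mol to +6.4 kcal/mol holds eight of ten; this step, one of those counted, lies under that span. For a further step of this class, the reaction energy at B3LYP-D3(BJ)/def2-SVP is estimated as the one at B3LYP/def2-SVP plus 5.7 kcal/mol, allowing 0.7 kcal/mol (how far the span above reaches from its median); the margin tells how well the one level can stand in for the other in this class, not how accurate either is. This step by the rule: -47.2 kcal/mol plus 5.7 kcal/mol comes to -41.5 kcal/mol, against -41.9 kcal/mol at B3LYP-D3(BJ)/def2-SVP, 0.4 kcal/mol away, inside the margin; a step beyond the span's end nearer the median can still lie inside the margin, which is the span's longer side.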